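`C[CH2:7][OH:8].C/[N:6]=[CH:9]/C1CCC1>>C[CH:7]=[O:8].C[NH:6][CH2:9]C1CCC1`

`C[CH2:7][OH:8].C/[N:6]=[CH:9]/c1cccnc1>>C[CH:7]=[O:8].C[NH:6][CH2:9]c1cccnc1`

Taken from left to right as drawn, the one reaction is an uncatalysed transfer of two hydrogens from an alcohol to an imine and so is the other.

The single change between the two structures is the group on C9: a cyclobutyl group, a ring of four carbon atoms, in the cyclobutyl member, and a 3-pyridyl group, a six-membered ring whose nitrogen stands two bonds from the ring carbon attached to C9, in the 3-pyridyl member. In both members the left-hand side holds ethanol, with H7 on C7 and H8 on O8, and an imine, with N6 doubly bonded to C9 and a methyl group on N6. The right-hand side holds acetaldehyde and a secondary amine. The bonds H7-C9 and H8-N6 stand on the right-hand side alone; the bonds H7-C7 and O8-H8 are gone there. C7-O8 rises to a double bond, and C9-N6 drops to a single bond. The changed group belongs to the imine on the left-hand side and to the amine on the right-hand side, and on each side it is bonded directly to C9, an atom whose bonds change.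

The reaction energies compared are electronic ones, from the single level B3LYP-D3(BJ)/def2-SVP; reaction energies are ranked with their signs, the more negative being the lower, and not ranked at 1.0 kcal/mol or less apart; in the solvent model no structure is relaxed again: reactants and products stand as optimised in the gas phase; both reaction energies are defined alike: the difference between the separate, relaxed molecules of the two sides, with the left-hand side subtracted.

In the gas phase the reaction energy of the cyclobutyl member is -5.4 kcal/mol and that of the 3-pyridyl member -2.7 kcal/mol; the cyclobutyl member's reaction energy is the lower of the two, by 2.7 kcal/mol.

The cyclobutyl member has a reaction energy of -5.2 kcal/mol in a conductor-like polarizable continuum model of toluene, the 3-pyridyl member one of -2.7 kcal/mol; the difference comes to 2.5 kcal/mol, and the lower value belongs to the cyclobutyl member.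

The 3-pyridyl member's reaction energy less the cyclobutyl member's equals the energy of an exchange on paper, in which the 3-pyridyl member's reaction runs forwards and the cyclobutyl member's backwards.

The cyclobutyl member's reaction energy shifts by +0.2 kcal/mol between the gas phase and the conductor-like model of toluene; the 3-pyridyl member's shifts by 0.0 kcal/mol; with its sign, the difference is +2.7 kcal/mol before and +2.5 kcal/mol after the change, 0.2 kcal/mol apart.

The count for this class covers 133 pairs built from 123 reactions: signs aside, the median is 0.3 kcal/mol for a reaction energy's shift and 0.3 kcal/mol for a difference's change, and 0.5 kcal/mol bounds the change in eight pairs out of ten; a lower member is named in the gas phase in 91 pairs; in the conductor-like model of toluene that member stays lower in 91, gives way in none, and the call is too close in none; this pair is part of that count.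

If a further pair from the class is to be judged, carry the difference in the gas phase over unchanged; eight times out of ten the difference in the conductor-like model of toluene lies within 0.5 kcal/mol of that; the ranking is kept in 91 of 91 ranked pairs; here the difference is no steadier than a single reaction energy, whose median shift is 0.3 kcal/mol against 0.3 kcal/mol; the counts compare one setting with the other and give no verdict on the continuum model.

Held against that rule, this pair's difference changes by 0.2 kcal/mol, within the rule's 0.5 kcal/mol; in the gas phase as in the conductor-like model of toluene, the lower reaction energy belongs to the cyclobutyl member.

How often such an estimate holds was counted on some computed cases of the class; for further cases it may hold less often.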